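Which bonds have to be made and broken in `CCC[C:1]#[N+:7][S-:9].C[C:5](C=O)=[CH2:4]>>CCC[C:1]1=[N:7][S:9][CH2:4][C@@:5]1(C)C=O`? Two bonds form, C1-C5 and S9-C4. No bond breaks outright. C5-C4 drops to a single bond, and C1-N7, drawn as a triple bond in the reactant, is drawn as a double bond in the product.

Which atom of each partner joins which? The partner `CCC[C:1]#[N+:7][S-:9]` has a chain of three atoms, C1, N7 and S9, with a propyl group on C1, a formal plus charge on N7 and a formal minus charge on S9. Its two ends are C1 and S9. The partner `[CH2:4]=[C:5](C)C=O` has a double bond between C5 and C4: C5 bears a methyl group and an aldehyde group, and C4 is a methylene end. As drawn, C1 goes to C5 and S9 goes to C4, so the two ends of the chain meet the two carbons of the double bond.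

What does the product look like? In `CCC[C:1]1=[N:7][S:9][CH2:4][C@@:5]1(C)C=O` the atoms C1, N7, S9, C4 and C5 make up a five-membered ring. The formal charges on N7 and S9 are gone from the drawing. N7 gains no new neighbour and stays joined to C1 and S9. The propyl group stays on C1, and the aldehyde group stays on C5. C5 now carries four different substituents, C1 and C4 among them, and the product is drawn as one configuration at that centre.

How many steps does this take? All four bond changes belong to the same step, whose transition state has the aldehyde carbonyl group s-trans to the reacting C5-C4 double bond.

How high is the barrier of this step?

No structure was relaxed in a solvent: each number there rests on single points at the gas-phase geometries and is set against the gas phase; energies are electronic, at B3LYP-D3(BJ)/def2-SVP, the barrier counted from the complex of the two partners; 0.5 kcal/mol or less counts as about the same. The calculation gives this step a barrier of 10.1 kcal/mol in the gas phase. For acetonitrile, the conductor-like model raises the barrier by 1.2 kcal/mol; SMD raises it by 1.4 kcal/mol. For toluene, the conductor-like model raises the barrier by 0.6 kcal/mol; SMD raises it by 1.0 kcal/mol. In the conductor-like model the barrier comes out 0.6 kcal/mol higher in acetonitrile than in toluene.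

Where does the charge stand along the way?

Charges are IAO charges. The labelled atoms are C1, N7 and S9 of the chain and C4 and C5 of the double bond, and the bonds that change at them are C1-C5 and S9-C4, which form, C5-C4, which drops to a single bond, and C1-N7, drawn triple in the reactant and double in the product. Signs aside, the labelled atoms bear 0.16 e more charge at the transition state than at the reactant end of the path. Take 100 steps computed alike whose labelled atoms bear over 0.10 e more charge, signs aside, at the transition state: acetonitrile in the conductor-like model lowers the barrier in 64 of them, leaves it about the same in 20 and raises it in 16; this step is among the 16 with the higher barrier; in SMD acetonitrile raises this step's barrier.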